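Student: If I see only the drawn structures of this methane loss, how high a barrier and what kind of transition state can I sketch before any calculation?

Tutor: Let us follow a forecaster who had just that much to go on. On seeing the structures, the forecaster thought of a hydrogen that would have to cross a ring of four atoms. Here is the step with its labels: `C/C(O)=C(/O)[C:6](N)([OH:4])[CH3:7]>>C/C(O)=C(/O)[C:6](N)=[O:4].[CH4:7]`. The reactant `C/C(O)=C(/O)[C:6]([CH3:7])(N)[OH:4]` carries on C6 an amino group, a methyl group, a hydroxyl group and the enediol fragment. H4 leaves O4 and goes to the methyl carbon C7. The bond C6-C7 breaks, O4-H4 breaks, and C7-H4 forms. C6-O4, drawn single in the reactant, rises to a double bond in the product `C/C(O)=C(/O)C(N)=O`, and methane departs as the second product.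

The forecaster reasoned that O4 and C7 are both bound to C6, so the angles in the ring should suit none of the partial bonds. It expected a costly step, since the two old bonds would be given up before the new ones could repay them. The forecaster argued that the amino group would feed its lone pair into the growing carbonyl group, and that the neighbouring enol carbon would help as well. It therefore expected a barrier above that of ordinary polar steps but below that of a plain alcohol. The forecaster assumed that the methyl group would take up the hydrogen without any help of its own, so the bond between the two carbons should have to stretch a good way. For the hydrogen, the forecaster pictured a place roughly midway between oxygen and carbon, yet it expected the hydrogen to sit closer to oxygen. With the carbon-carbon bond stretched and the hydrogen partly across, the forecaster judged that the transition state would be central.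

Now to the optimised saddle point, starting with the hydrogen. The bond it leaves begins as O4-H4 at 0.97 Å at the reactant end of the path, and the calculation finds O4-H4 at 1.11 Å at the transition state. The forecast of 1.28 Å for O4-H4 came out 0.17 Å too long. On the other side of the hydrogen, the saddle point has C7-H4 at 1.63 Å, against C7-H4 at 1.10 Å at the product end of the path. For this distance, the blind forecast of 1.45 Å for C7-H4 at the transition state came out 0.18 Å too short. The bond to the departing methyl group goes from C6-C7 at 1.54 Å at the reactant end of the path to C6-C7 at 2.35 Å at the transition state.

Lengths say where the atoms are; how much bonding is left takes another measure. A word on terms: by bond order is meant the Wiberg bond order in the IAO basis, by charge the IAO charge, at B3LYP-D3(BJ)/def2-SVP. In these terms, C6-C7 has covered 74% of the way to its product bond order at the transition state. Next, O4-H4 has covered 40% of the way to its product bond order, and C7-H4 has covered 27% of the way to its product bond order. The two comparisons that the calculation supports both involve the carbon-carbon bond: at the transition state, C7-H4 is less advanced than C6-C7, and at the transition state, O4-H4 is less advanced than C6-C7. The methyl carbon shows a charge of -0.40 e on C7 at the reactant end of the path and a charge of -0.74 e on C7 at the transition state. Along the whole route, along the path the bonds change in one stage. Averaging gives the place of the saddle point: on average the three forming and breaking bonds stand at 47% of their change in bond order at the transition state. As to that place, the blind forecast that the transition state would be central holds: the transition state is central.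

That leaves your question about the height. One convention beforehand: what follows is electronic energy at ωB97M-V/def2-TZVP on geometries from B3LYP-D3(BJ)/def2-SVP in the gas phase wherever nothing else is named, with each barrier counted from the minimum at the reactant end of the path. The step ends with a reaction energy in electronic energy between the minima at the two ends of the path at ωB97M-V/def2-TZVP//B3LYP-D3(BJ)/def2-SVP in the gas phase that comes to -12.8 kcal/mol. The climb to the four-atom ring comes out as a barrier of 70.4 kcal/mol in electronic energy above the minimum at the reactant end of the path at ωB97M-V/def2-TZVP//B3LYP-D3(BJ)/def2-SVP in the gas phase. On the height, then: the blind forecast of 72.0 kcal/mol for the barrier in electronic energy above the minimum at the reactant end of the path at ωB97M-V/def2-TZVP//B3LYP-D3(BJ)/def2-SVP in the gas phase came out 1.6 kcal/mol too high, which counts as a hit.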